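The reaction as drawn is `c1ccc([N-:7][N+:2]#[CH:8])cc1.c1cncc([C:1]#[CH:4])c1>>c1ccc(-[n:7]2[n:2][cH:8][c:1](-c3cccnc3)[cH:4]2)cc1`. In the first reactant, `[CH:8]#[N+:2][N-:7]c1ccccc1`, a phenyl ring is attached to N7, which carries the formal negative charge. Next to it stands N2 with the formal positive charge, and N2 is joined by a triple bond to C8, which bears one hydrogen. In the second reactant, `[CH:4]#[C:1]c1cccnc1`, a pyridine ring is attached to C1, and C1 is joined by a triple bond to C4, a terminal carbon with one hydrogen. Each reactant thus has a ring group at one reacting end and a hydrogen at the other. In the product, `c1ccc(-[n:7]2[cH:4][c:1](-c3cccnc3)[cH:8][n:2]2)cc1`, C8 is bonded to C1 and N7 is bonded to C4, so two bonds form, C8-C1 and N7-C4, and a five-membered ring closes. The phenyl ring stays on N7, and the pyridine ring stands on C1, the ring carbon between C8 and C4. The step drawn here, read from left to right, is a 1,3-dipolar cycloaddition of a nitrile imine to an alkyne.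

At the saddle point the reacting atoms form a ring of five atoms: N7, N2, C8, C1 and C4. The saddle point and the minima on both sides were optimised at B3LYP-D3(BJ)/def2-SVP in the gas phase, and each other level in this account is a single point on those structures. How high is the barrier at the geometry's own level? What do the other levels give for this saddle point, and how far does each number lie from the first? What reaction energy belongs to each level?

Unless the sentence names something else, read every energy as electronic energy at B3LYP-D3(BJ)/def2-SVP in the gas phase and every barrier as measured from the separated molecules. Starting from the geometry's own level, the calculation arrives at a barrier of 6.0 kcal/mol at B3LYP-D3(BJ)/def2-SVP in the gas phase, in electronic energy, above the separated molecules. The single points begin with a barrier of 4.3 kcal/mol at B3LYP-D3(BJ)/6-31G(d)//B3LYP-D3(BJ)/def2-SVP in the gas phase, in electronic energy, above the separated molecules. Next comes a barrier of 9.0 kcal/mol at M06-2X/6-311+G(d,p)//B3LYP-D3(BJ)/def2-SVP in the gas phase, in electronic energy, above the separated molecules. Beside it stands a barrier of 10.9 kcal/mol at M06-2X/def2-TZVP//B3LYP-D3(BJ)/def2-SVP in the gas phase, in electronic energy, above the separated molecules. The series closes with a barrier of 9.1 kcal/mol at ωB97M-V/def2-TZVP//B3LYP-D3(BJ)/def2-SVP in the gas phase, in electronic energy, above the separated molecules.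

The two ends of the path carry numbers of their own. The geometry's own level has a -107.7 kcal/mol reaction energy at B3LYP-D3(BJ)/def2-SVP in the gas phase, in electronic energy, between the separate, relaxed molecules of the two sides. In the same order of single points, the series opens with a -109.1 kcal/mol reaction energy at B3LYP-D3(BJ)/6-31G(d)//B3LYP-D3(BJ)/def2-SVP in the gas phase, in electronic energy, between the separate, relaxed molecules of the two sides. Then comes a -107.8 kcal/mol reaction energy at M06-2X/6-311+G(d,p)//B3LYP-D3(BJ)/def2-SVP in the gas phase, in electronic energy, between the separate, relaxed molecules of the two sides. The next entry is a -106.0 kcal/mol reaction energy at M06-2X/def2-TZVP//B3LYP-D3(BJ)/def2-SVP in the gas phase, in electronic energy, between the separate, relaxed molecules of the two sides. The series ends with a -109.9 kcal/mol reaction energy at ωB97M-V/def2-TZVP//B3LYP-D3(BJ)/def2-SVP in the gas phase, in electronic energy, between the separate, relaxed molecules of the two sides.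

That leaves the distance of each barrier from the geometry's own value, taken level by level in the order used above. For the opening single point, set against B3LYP-D3(BJ)/def2-SVP, B3LYP-D3(BJ)/6-31G(d)//B3LYP-D3(BJ)/def2-SVP lowers the barrier, counted from the separated molecules, by 1.7 kcal/mol; both barriers are in electronic energy in the gas phase. The next pair of levels is a matter of two separate statements. On the one hand, set against B3LYP-D3(BJ)/def2-SVP, M06-2X/6-311+G(d,p)//B3LYP-D3(BJ)/def2-SVP raises the barrier, counted from the separated molecules, by 3.0 kcal/mol; both barriers are in electronic energy in the gas phase. On the other, set against B3LYP-D3(BJ)/def2-SVP, M06-2X/def2-TZVP//B3LYP-D3(BJ)/def2-SVP raises the barrier, counted from the separated molecules, by 4.9 kcal/mol; both barriers are in electronic energy in the gas phase. For the closing single point, set against B3LYP-D3(BJ)/def2-SVP, ωB97M-V/def2-TZVP//B3LYP-D3(BJ)/def2-SVP raises the barrier, counted from the separated molecules, by 3.1 kcal/mol; both barriers are in electronic energy in the gas phase.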